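`CC(C)/[CH:6]=[S+:2]/[O-:3].C[C:5](C)=[CH:7]CC#N>>CC(C)[C@H:6]1[S:2][O:3][C:5](C)(C)[C@H:7]1CC#N`

`CC(C)/[CH:6]=[S+:2]/[O-:3].C[C:5](C)=[CH:7]C=O>>CC(C)[C@@H:6]1[S:2][O:3][C:5](C)(C)[C@@H:7]1C=O`

The two reactions shown share their class: either one, taken from left to right as drawn, is a 1,3-dipolar cycloaddition of a sulfine (a thiocarbonyl oxide) to an alkene.

The single change between the two reactions is the group on C7: a cyanomethyl group in the cyanomethyl member, a formyl group in the formyl member. The left-hand side of each holds two molecules. The sulfine is common to both members: C6 carries an isopropyl group and a hydrogen and is double-bonded to S2, and S2 carries O3, with a formal positive charge on S2 and a formal negative charge on O3. The partner is an alkene with a C7-C5 double bond, C5 bearing two methyl groups and C7 a hydrogen and the varied group. The right-hand side of each holds one molecule, a ring of five atoms, C6, S2, O3, C5 and C7, and the formal charges are gone. Two bonds are new there, C6-C7 and O3-C5. C6-S2 drops to a single bond, and C7-C5 drops to a single bond. On both sides the varied group stands on C7, an atom whose bonds change: C7 belongs to the double bond on the left and to the new bond C6-C7 on the right. In the formyl member the carbonyl carbon is bonded to C7; in the cyanomethyl member a methylene carbon is bonded to C7, and the cyano group stands on that methylene carbon.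

Both reaction energies are defined alike: the difference between the separate, relaxed molecules of the two sides, with the left-hand side subtracted; two reaction energies within 1.0 kcal/mol of each other are too close to call; otherwise the more negative one is named as the lower; only the level changes; the reaction energies stay electronic and in the gas phase; reactants and products keep the structures optimised at B3LYP-D3(BJ)/def2-SVP, at whichever level their energy is computed. The cyanomethyl member has a reaction energy of -30.2 kcal/mol at B3LYP/def2-SVP, the formyl member one of -28.9 kcal/mol: a difference of 1.3 kcal/mol, and the cyanomethyl member lies lower. The cyanomethyl member's reaction energy at B3LYP-D3(BJ)/def2-SVP amounts to -43.4 kcal/mol, the formyl member's to -40.2 kcal/mol; the difference comes to 3.2 kcal/mol, and the lower value belongs to the cyanomethyl member. Subtracting the cyanomethyl member's reaction energy from the formyl member's gives the energy of a formal exchange: the formyl member's reaction forwards, the cyanomethyl member's backwards. The cyanomethyl member's reaction energy shifts by -13.2 kcal/mol between B3LYP/def2-SVP and B3LYP-D3(BJ)/def2-SVP; the formyl member's shifts by -11.3 kcal/mol; the difference was +1.3 kcal/mol and becomes +3.2 kcal/mol: a change of 1.9 kcal/mol. In this class, where 480 pairs of 376 reactions are counted, a pair's difference changes by a median of 0.5 kcal/mol, against 9.4 kcal/mol for a reaction energy alone, both as sizes; in eight pairs out of ten the change is 1.2 kcal/mol or less; ranking is possible at B3LYP/def2-SVP for 372 pairs: at B3LYP-D3(BJ)/def2-SVP the ranking comes out the same in 347, opposite in none, too close to call in 25; this pair is part of that count. If the pair is a new one of this class, estimate the difference at B3LYP-D3(BJ)/def2-SVP by the one at B3LYP/def2-SVP; eight times out of ten the two lie within 1.2 kcal/mol; of the 372 ranked pairs the ranking survives in 347; one reaction energy alone shifts by 9.4 kcal/mol in the median, at least double the 0.5 kcal/mol of a difference; the counts compare one setting with the other and give no verdict on either level. In this pair the difference changes by 1.9 kcal/mol, outside the rule's 1.2 kcal/mol; the cyanomethyl member stays the lower member, at B3LYP/def2-SVP and at B3LYP-D3(BJ)/def2-SVP.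

How often such an estimate holds was counted on some computed cases of the class; for further cases it may hold less often.

A basis as small as def2-SVP describes oxidised sulfur poorly. The reaction energies are better taken from ωB97M-V/def2-TZVP, which on the same geometries gives -35.3 kcal/mol for the cyanomethyl member and -34.8 kcal/mol for the formyl member. By those values the two reaction energies are too close to rank.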